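`C[N:2]=[N+:8]=[N-:4].CN(c1ccccc1)[C:5]#[N:9]`

Before I plan around a reaction, I read the two partners as drawn. The azide carries a methyl group on N2, and its chain runs through N8, which has the formal positive charge, to the end atom N4, which has the formal negative charge. The cyano carbon C5 is bonded to a nitrogen that bears a methyl group and a phenyl ring, and N9 is the bare end of the cyano group. The reaction as drawn is `C[N:2]=[N+:8]=[N-:4].CN(c1ccccc1)[C:5]#[N:9]>>CN(c1ccccc1)[c:5]1[n:2](C)[n:8][n:4][n:9]1`. The step drawn here, read from left to right, is a 1,3-dipolar cycloaddition of an organic azide to a cyano group. N2-C5 forms and N4-N9 forms, two new bonds between the partners. The product carries a ring of five atoms, four of them nitrogen, with a methyl group on one ring nitrogen, while the ring carbon keeps its nitrogen with the methyl group and the phenyl ring.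

One saddle point lies between these partners, so what height do I write down for it? And how far does that height move as the kind of energy changes?

Here, unless something else is named, barriers are counted from the separated molecules and given in electronic energy, in the gas phase, at ωB97M-V/def2-TZVP//B3LYP-D3(BJ)/def2-SVP. The calculation puts the saddle point at a 25.8 kcal/mol barrier above the separated molecules, in electronic energy at ωB97M-V/def2-TZVP//B3LYP-D3(BJ)/def2-SVP in the gas phase. Next on the ladder comes a 26.5 kcal/mol barrier above the separated molecules, in electronic energy with zero-point energy at ωB97M-V/def2-TZVP//B3LYP-D3(BJ)/def2-SVP in the gas phase. Then comes a 25.9 kcal/mol barrier above the separated molecules, in enthalpy at ωB97M-V/def2-TZVP//B3LYP-D3(BJ)/def2-SVP in the gas phase.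

What happens once free energy enters? The answer for the plain treatment of the vibrations is a 39.0 kcal/mol barrier above the separated molecules, in free energy (harmonic, 1 atm) at ωB97M-V/def2-TZVP//B3LYP-D3(BJ)/def2-SVP in the gas phase.

The treatment of low modes after Grimme gives each vibration an entropy between that of a harmonic oscillator and that of a free rotor, closer to the rotor the softer the vibration, while zero-point energy and enthalpy stay harmonic. That treatment yields a 39.7 kcal/mol barrier above the separated molecules, in free energy (low modes after Grimme, 1 atm) at ωB97M-V/def2-TZVP//B3LYP-D3(BJ)/def2-SVP in the gas phase.

The standard state is the remaining choice. With harmonic vibrations, the saddle point stands at a 37.2 kcal/mol barrier above the separated molecules, in free energy (harmonic, 1 M) at ωB97M-V/def2-TZVP//B3LYP-D3(BJ)/def2-SVP in the gas phase. With the low modes after Grimme, the figure is a 37.8 kcal/mol barrier above the separated molecules, in free energy (low modes after Grimme, 1 M) at ωB97M-V/def2-TZVP//B3LYP-D3(BJ)/def2-SVP in the gas phase.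

Where does the step lead once the ring has closed?

The path shows a -27.5 kcal/mol reaction energy between the minima at the two ends of the path, in electronic energy at B3LYP-D3(BJ)/def2-SVP in the gas phase.

It also shows a -30.7 kcal/mol reaction energy between the minima at the two ends of the path, in electronic energy at ωB97M-V/def2-TZVP//B3LYP-D3(BJ)/def2-SVP in the gas phase.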